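`[NH+:5]1([C@]([O-:6])(C2[C@]3(C)[C@H]([C@](CCc4cocc4)([C@H](C[C@H]3O)C)C)CCC=2)OC)CCCC1.[c:10]1(=[O:1])cccc[nH:2]1`

Student: Where do I begin with a step like this one?

Tutor: Begin with one question: at the transition state, which hydrogen stands closer to its new oxygen, H5 or H2? Here is the step as drawn: `[NH+:5]1([C@]([O-:6])(C2[C@]3(C)[C@H]([C@](CCc4cocc4)([C@H](C[C@H]3O)C)C)CCC=2)OC)CCCC1.[c:10]1(=[O:1])cccc[nH:2]1>>C1[N:5]([C@](OC)([OH:6])C2[C@]3(C)[C@@H](CCC=2)[C@](C)(CCc2ccoc2)[C@@H](C)C[C@H]3O)CCC1.c1[c:10]([n:2]ccc1)[OH:1]`

As drawn, the step is a proton relay via 2-pyridone that turns a zwitterionic tetrahedral adduct into the neutral one.

Read the left side slowly. In the substrate one tetrahedral carbon carries four groups: a methoxy group, the oxygen O6, the nitrogen N5, and a carbon of the fused ring skeleton that is part of a carbon-carbon double bond. O6 bears a formal negative charge. N5 bears a formal positive charge and the hydrogen H5, and it sits in a saturated ring. O6 and N5 are both bonded to that one tetrahedral carbon. The pyridone has H2 on N2, and C10, the ring carbon next to N2, carries O1 as a carbonyl oxygen.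

Now the right side. O6 carries the former H2, and N5 carries neither a hydrogen nor a charge. The other molecule has the former H5 on O1 and a bare N2. Two bonds form, O6-H2 and H5-O1, and two break, N5-H5 and N2-H2. Each hydrogen has a nitrogen partner on the left and an oxygen partner on the right.

What stays open? How long are these four bonds at the transition state, and what are their bond orders? What is the barrier, and where do the products lie in energy? One note for the answers: GFN2-xTB yielded the Wiberg bond orders.

The reactant has an N5-H5 separation of 1.04 Å at the path's reactant end and N2-H2 measuring 1.05 Å at the reactant end. At the two nitrogens, N2-H2 at the saddle point, 1.35 Å, is longer than N5-H5, 1.09 Å. At the two oxygens, O6-H2 in the transition structure, 1.15 Å, is shorter than H5-O1, 1.50 Å. The product has O6-H2 measuring 0.99 Å at the end of the path and H5-O1 measuring 1.00 Å in the path's last minimum.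

What of the bond orders at the saddle point? The two new bonds have a bond order of 0.51 for O6-H2 at the saddle point and a bond order of 0.18 for H5-O1. The two old ones have a bond order of 0.70 for N5-H5 and a bond order of 0.35 for N2-H2. Between O1 and C10, a double bond in the drawn pyridone, the saddle point has a bond order of 1.38 for O1-C10.

Now the energies: the zero is the reactant-side minimum, in gas-phase electronic energy, if nothing else is said; at the reactant end the molecules lie together as one complex. Behind energies and structures stands a neural network potential, OrbMol v2.

How high is the step? The calculation finds a barrier of 4.4 kcal/mol. And the balance between the two sides? Here the computed value is a reaction energy of -1.9 kcal/mol from one end of the path to the other, with the products together as one complex. The path was traced from one starting conformer. The potential imitates ωB97M-V/def2-TZVPD. The energy of the saddle point was lowered by three tenths of a kcal/mol, a shift fitted to DFT on steps of this kind.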